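In the reaction as drawn, `C[N-:8][N+:4]#[C:6]c1ccc([N+](=O)[O-])cc1.CC(=O)[C:9]#[CH:7]>>CC(=O)[c:9]1[c:6](-c2ccc([N+](=O)[O-])cc2)[n:4][n:8](C)[cH:7]1`, a methyl group sits on N8 and a para-nitrophenyl group on C6, while an acetyl group sits on C9 and a hydrogen on C7. As drawn, from left to right, this step is a 1,3-dipolar cycloaddition of a nitrile imine to an alkyne. The nitrile imine `C[N-:8][N+:4]#[C:6]c1ccc([N+](=O)[O-])cc1` is an open chain in which N8, with its formal negative charge, is singly bonded to N4, with its formal positive charge, and N4 is triply bonded to C6. The alkyne `[CH:7]#[C:9]C(C)=O` is a terminal one: its triple bond joins C7, the carbon that bears the hydrogen, to C9, the carbon attached to the carbonyl group of the acetyl substituent. The product `CC(=O)[c:9]1[cH:7][n:8](C)[n:4][c:6]1-c1ccc([N+](=O)[O-])cc1` is a single neutral molecule, a pyrazole, whose ring of five atoms holds two neighbouring nitrogens. Two bonds are new on the product side, C6-C9 and N8-C7. The carbon bearing the aryl group is joined to the carbon bearing the acetyl group, and the methyl-bearing nitrogen is joined to the carbon bearing the hydrogen. The acetyl and aryl groups therefore stand on neighbouring ring atoms, and N4, which carries no substituent on either side, lies between C6 and N8. No connection between two atoms is gone: C6-N4 and C9-C7, each drawn triple in its reactant, are ring bonds in the product. The formal charges at N8 and N4 are absent from the product. Each reaction energy is taken between the separate, relaxed molecules of the two sides; the two levels differ in how the energy is computed, not in the structures: the geometries are those of B3LYP-D3(BJ)/def2-SVP; electronic energies in the gas phase are used throughout. This step's reaction energy is -109.5 kcal/mol at B3LYP/def2-SVP and -117.8 kcal/mol at B3LYP-D3(BJ)/def2-SVP, a shift of -8.3 kcal/mol. In this class, with 384 steps counted, the same change of level shifts the reaction energy by -7.7 kcal/mol in the median, by -9.7 kcal/mol to -5.3 kcal/mol in eight of ten; this step, one of those counted, lies inside that span. For a further step of this class, its reaction energy at B3LYP/def2-SVP less 7.7 kcal/mol stands for the one at B3LYP-D3(BJ)/def2-SVP, allowing 2.4 kcal/mol (how far that span reaches from its median); what the margin covers is the shift's spread among the counted steps, not the error of either level. For this step the rule yields -109.5 kcal/mol less 7.7 kcal/mol, that is -117.2 kcal/mol, where B3LYP-D3(BJ)/def2-SVP gives -117.8 kcal/mol, a gap of 0.6 kcal/mol, inside the margin.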